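Let us start with what the drawing tells us. The substrate is `CC(O)(C=O)NN`, with labels `C[C:6](O)([CH:3]=[O:9])[NH:8]N`, and its partner is a single water molecule, `[OH2:5]`. C6 is a saturated carbon that bears a methyl group, a hydroxyl group, the aldehyde carbon C3 and the hydrazine nitrogen N8. C3 is doubly bonded to O9 and sits directly next to C6. The product is `C[C:6](O)([OH:5])[CH:3]([OH:9])[NH:8]N`.

Comparing the two sides, we can read off the bookkeeping. C3-N8 forms and C6-N8 breaks, so the nitrogen moves from one carbon to its neighbour. C6-O5 forms, O5-H5 breaks and O9-H5 forms, so the water is split between C6 and O9. C3-O9 drops to a single bond. The reacting atoms make up a ring of six atoms at the transition state.

What would one say from the structures alone? The forecaster reasoned that the lone pair on N8 could swing over and attack the neighbouring carbonyl carbon. It reasoned that this attack would push electron density onto O9 and that O9 would then accept H5 from the water. The nitrogen's new bond was therefore expected to change ahead of the proton's new bond. The forecaster pictured a second phase beyond the saddle, in which the old bond to nitrogen would give way while the water delivers its oxygen and its hydrogen. The saddle itself was expected to look like neither end of the path. The forecaster thought that the bridged arrangement and the water transfer would make the step costly, mistaking that transfer for a four-centred one, though its smallest loop runs through C6, C3, O9, H5 and O5.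

Now we walk the path. Two conventions go on the board: by bond order is meant the Wiberg bond order in the IAO basis, by charge the IAO charge, and energies are given in electronic energy at B3LYP-D3(BJ)/def2-SVP in the gas phase, unless something else is named, and a barrier is counted from the complex of the two partners.

We look at the three atoms C3, C6 and N8, and at where the water stands beside them. The calculation gives us a point near the reactant end: 25% into the stretch of the path in which the bonds change, the electronic energy at B3LYP-D3(BJ)/def2-SVP in the gas phase stands at 21.8 kcal/mol above the complex of the two partners; C3-N8 is 1.80 Å long (bond order 0.41), O9-H5 is 1.82 Å long (0.08), C6-O5 is 2.93 Å long (0.00), O5-H5 is 0.98 Å long (0.79), C6-N8 is 1.57 Å long (0.78).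

Where along this stretch is the top? According to the calculation, the transition state lies at 62% of the stretch of the path in which the bonds change. On the position of the saddle: the blind forecast that the transition state would be central holds: judged by how far the bond changes have come, the transition state is central.

How do the nitrogen bonds compare with the water's bonds there? The calculation says that C3-N8 and C6-N8 are about equally far along at the transition state, and that at the transition state, C6-N8 is further along than C6-O5.

Next comes the height. The calculation gives a 37.0 kcal/mol barrier in electronic energy above the complex of the two partners at B3LYP-D3(BJ)/def2-SVP in the gas phase. Beside it we write a 41.2 kcal/mol barrier in electronic energy above the complex of the two partners at ωB97M-V/def2-TZVP//B3LYP-D3(BJ)/def2-SVP in the gas phase. On the height: the blind forecast of 38.0 kcal/mol for the barrier in electronic energy above the complex of the two partners at B3LYP-D3(BJ)/def2-SVP in the gas phase came out 1.0 kcal/mol too high, which counts as a hit.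

Then the sequence. For the nitrogen's new bond, C3-N8 reaches half of its change at 31% of the stretch of the path in which the bonds change. For the proton's new bond, O9-H5 reaches half of its change at 76% of that stretch. On the sequence: the blind forecast that C3-N8 would change before O9-H5 along the path holds: along the path C3-N8 changes before O9-H5. For the proton itself, along the path O9-H5 and O5-H5 change together.

Beyond the top the thing to watch is the water, its oxygen at C6 and its hydrogen between O5 and O9. Near the product end, 98% into the stretch of the path in which the bonds change, the electronic energy at B3LYP-D3(BJ)/def2-SVP in the gas phase stands at -1.6 kcal/mol above the complex of the two partners; C3-N8 is 1.46 Å long (bond order 0.99), O9-H5 is 0.98 Å long (0.77), C6-O5 is 1.60 Å long (0.82), O5-H5 is 1.73 Å long (0.10), C6-N8 is 2.49 Å long (0.03).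

That leaves the question of how the whole path is divided. On the shape of the path: the blind forecast that the path would run in two stages does not hold: along the path the bonds change in one stage.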